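The question: for the step `COC(=O)[C:5](Cl)=[CH2:10].C[C:7](=[O:8])[O:2][OH:3]>>COC(=O)[C@:5]1(Cl)[CH2:10][O:3]1.C[C:7]([OH:8])=[O:2]`, how high is the barrier, how long are the changing bonds at the transition state, and what does that transition state look like?

The forecaster could see the structures, the bonds that change, the level and the medium, and it had no number of the calculation. The step drawn here, read from left to right, is an epoxidation of an alkene by a peracid (the Prilezhaev reaction). Partner A is `[CH2:10]=[C:5](Cl)C(=O)OC`, which bears C5 and C10, and partner B is `C[C:7](=[O:8])[O:2][OH:3]`, which bears O2, O3, H3, C7 and O8. In partner A, C5 carries the chlorine and the ester group, and C10 is the methylene end of the double bond C10-C5. In partner B, O3 carries H3 and is bonded to O2, O2 is bonded to C7, and C7 bears the carbonyl oxygen O8. Three bonds form, namely C10-O3, C5-O3 and H3-O8, and two break, namely O3-H3 and O3-O2. C10-C5 drops to a single bond, O2-C7 rises to a double bond, and C7-O8 drops to a single bond. The first product has a three-membered ring.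

The forecaster reasoned that the peracid oxygen would act as an electrophile toward the double bond. It argued that the ester group and the chlorine on C5 would pull electron density out of that bond. In the forecaster's view these substituents should raise the barrier above that of a simple alkene. The forecaster reasoned that bringing two molecules together into a tight cyclic arrangement would add a further cost in free energy. The same deactivation should shift the transition state toward the product side, and the forecaster expected C10-O3 to be shorter there than it would be with an electron-rich partner. It expected the proton transfer to lag behind the oxygen transfer, so O3-H3 should stretch only modestly. The forecaster concluded that the transition state would be central.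

Now to the calculation. Barriers are counted from the separated molecules; unless something else is named they are given in free energy (harmonic, 1 M), in the gas phase, at ωB97X-D/def2-TZVP//B3LYP-D3(BJ)/def2-SVP. For the step as a whole it gives a reaction energy in free energy (harmonic, 1 M) between the separate, relaxed molecules of the two sides at ωB97X-D/def2-TZVP//B3LYP-D3(BJ)/def2-SVP in the gas phase that comes to -46.3 kcal/mol. Between the two sides lies a 37.0 kcal/mol barrier in free energy (harmonic, 1 M) above the separated molecules at ωB97X-D/def2-TZVP//B3LYP-D3(BJ)/def2-SVP in the gas phase. The blind forecast of 31.0 kcal/mol for the barrier in free energy (harmonic, 1 M) above the separated molecules at ωB97X-D/def2-TZVP//B3LYP-D3(BJ)/def2-SVP in the gas phase came out 6.0 kcal/mol too low. The path has a single stage, and in its transition state the ester carbonyl group is s-cis to the reacting double bond. For the frontier orbitals of the two partners, the gap from the HOMO of partner B to the LUMO of partner A at B3LYP-D3(BJ)/def2-SVP, 6.1 eV, is smaller than the gap from the HOMO of partner A to the LUMO of partner B at B3LYP-D3(BJ)/def2-SVP, 7.0 eV.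

Attention goes now to the methylene end of partner A. On that side the path leads to a C10-O3 distance of 1.45 Å at the product end of the path, passing through a C10-O3 distance of 1.82 Å at the transition state. The forecast of 1.98 Å for C10-O3 came out 0.16 Å too long. With C5 in the picture, C10-O3 at the transition state, 1.82 Å, is shorter than C5-O3, 2.31 Å. The oxygen-oxygen bond of partner B runs from an O3-O2 distance of 1.43 Å at the reactant end of the path to an O3-O2 distance of 1.81 Å at the transition state. Partner B enters with an O3-H3 distance of 0.99 Å at the reactant end of the path, and the path takes it to an O3-H3 distance of 1.01 Å at the transition state. The forecast of 1.10 Å for O3-H3 came out 0.09 Å too long, which counts as a hit. On the proton, O3-H3 at the transition state, 1.01 Å, is shorter than H3-O8, 1.64 Å.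

How far has each bond come? Here by bond order is meant the Wiberg bond order in the IAO basis, by charge the IAO charge, at B3LYP-D3(BJ)/def2-SVP. In bond order, the bond order of C5-O3 at the transition state, 0.20, is smaller than that of C10-O3, 0.46, and the bond order of O3-O2 at the transition state, 0.52, is smaller than that of O3-H3, 0.71. Between the partners, partner A has given up 0.23 e of charge at the transition state, and partner B has taken up 0.23 e of charge at the transition state. As shares of the whole change, C10-O3 stands at 51% of its change in bond order at the transition state, and O3-O2 stands at 46% of its change in bond order. For the remaining three bonds, C5-O3 stands at 21% of its change in bond order, H3-O8 stands at 20% of its change in bond order, and O3-H3 stands at 9% of its change in bond order. Along the path C10-O3 and O3-O2 change together, and along the path H3-O8 and O3-H3 change together. The several forming and breaking bonds have made 29% of their change in bond order on average at the transition state. The blind forecast that the transition state would be central does not hold: the transition state is early.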